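`CN(C)/[C:8](=[CH:5]/[CH:7]=[CH2:9])[CH:6]=[CH2:4]`

Notes to self on this one. What sits at the reacting atoms: a dimethylamino group on C8, bonded through its nitrogen, and hydrogen alone on the five other chain carbons. The step as drawn: `CN(C)/[C:8](=[CH:5]/[CH:7]=[CH2:9])[CH:6]=[CH2:4]>>CN(C)[C:8]1=[CH:6][CH2:4][CH2:9][CH:7]=[CH:5]1`. The step drawn here, read from left to right, is a 6 pi electrocyclic ring closure.

The reactant `[CH2:9]=[CH:7]/[CH:5]=[C:8](\[CH:6]=[CH2:4])N(C)C` is an open chain of six carbons, running C4, C6, C8, C5, C7, C9. Three double bonds are drawn in it: C6-C4, C5-C8 and C9-C7. Single bonds link them, C8-C6 on one side and C7-C5 on the other. C4 and C9 are the two chain ends, each a methylene carbon with two hydrogens. C5, C6 and C7 carry one hydrogen each. C8 carries none: its neighbours are C5, C6 and the nitrogen, and that nitrogen bears two methyl groups. The configuration drawn at C5-C8 places C6 and C7 on the same side of that double bond, with the nitrogen across from C7.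

Now the changes, read off the two drawings. The chain ends C4 and C9 meet, and C9-C4 forms as the one new bond. No bond breaks, and no hydrogen shifts between carbons. C6-C4 drops to a single bond, and so do C9-C7 and C5-C8. C7-C5 rises to a double bond, and C8-C6 rises to a double bond. The product `CN(C)[C:8]1=[CH:6][CH2:4][CH2:9][CH:7]=[CH:5]1` is a ring of six carbons with two double bonds in it. C4 and C9 are now neighbouring ring methylene carbons. The dimethylamino group stays on C8, which now stands in the C8-C6 double bond.

On geometries from B3LYP-D3(BJ)/def2-SVP throughout: electronic energies in the gas phase, with barriers from the reactant at its lowest located minimum. +1.2 kcal/mol: by so much this step's barrier moves from B3LYP-D3(BJ)/def2-SVP, 26.3 kcal/mol, to B3LYP-D3(BJ)/def2-TZVP, 27.5 kcal/mol. Among the 171 steps of its class computed alike the median move is +0.6 kcal/mol; between +0.1 kcal/mol and +1.0 kcal/mol lie eight of ten: this step lies over the upper end of that span. In eight of ten or more of these steps the class's median, added to the barrier at B3LYP-D3(BJ)/def2-SVP, gave the barrier at B3LYP-D3(BJ)/def2-TZVP to within 0.5 kcal/mol: on a next step of the class computed alike allow for that much. For this step the sum did not come within the allowance: 26.9 kcal/mol, 0.6 kcal/mol from its barrier at B3LYP-D3(BJ)/def2-TZVP.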